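Start with what the drawings show. One partner is ethane, `[CH3:6][CH3:8]`, with nothing on C6 and C8 but hydrogen. The other is `[H]/[N:7]=[CH:4]/N(N)N`: a carbon-nitrogen double bond between C4 and N7, where N7 carries one hydrogen and C4 carries one hydrogen and a nitrogen that itself bears two amino groups. The products are ethylene, `[CH2:6]=[CH2:8]`, and the saturated amine `[NH2:7][CH2:4]N(N)N`. Ethane hands over two hydrogens, one from each carbon. C6-H6 breaks and H6-N7 forms. C8-H8 breaks and H8-C4 forms. C8-C6 rises to a double bond, and C4-N7 drops to a single bond. The reacting atoms C6, H6, N7, C4, H8 and C8 make up a ring of six at the transition state.

What would one say from the structures alone? The forecaster reasoned that a double hydrogen transfer through such a ring should pass over a single transition state with no intermediate. The forecaster judged the hydrogen loss from ethane to be costly, and it reasoned that saturating the carbon-nitrogen double bond would repay only part of that. The forecaster argued that the nitrogen substituents should make C4 reluctant to take a hydrogen. The forecaster concluded that the transition state would come late, with the new bonds to hydrogen far along. The forecaster expected a very high barrier for an alkane that nothing activates. On timing, the forecaster reasoned that ethane is nonpolar, so that any unevenness should come from the other partner. The forecaster thought that N7 would be made basic by the nitrogen substituents and would reach for H6. It reasoned that C4 should take H8 only afterwards, so that C6-H6 would change before H8-C4.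

Now to the calculation, with two conventions set down beforehand. On energies, unless something else is named, an energy here is an electronic energy at B3LYP-D3(BJ)/def2-SVP in the gas phase, and a barrier is counted from the complex of the two partners. On bonding, by bond order is meant the Wiberg bond order in the IAO basis, by charge the IAO charge.

Look at the four bonds to the two moving hydrogens at the reactant end of the path: 2% into the stretch of the path in which the bonds change, the electronic energy at B3LYP-D3(BJ)/def2-SVP in the gas phase stands at 20.9 kcal/mol above the complex of the two partners; H8-C4 is 1.88 Å long (bond order 0.04), H6-N7 is 1.80 Å long (0.06), C8-H8 is 1.11 Å long (0.92), C6-H6 is 1.09 Å long (0.89).

The top of the path is the next thing to ask about. How high is it? The calculation finds a barrier in electronic energy above the complex of the two partners at B3LYP-D3(BJ)/def2-SVP in the gas phase that comes to 59.5 kcal/mol. A second method on the same geometry yields a barrier in electronic energy above the complex of the two partners at ωB97M-V/def2-TZVP//B3LYP-D3(BJ)/def2-SVP in the gas phase that comes to 65.2 kcal/mol. The blind forecast of 57.0 kcal/mol for the barrier in electronic energy above the complex of the two partners at B3LYP-D3(BJ)/def2-SVP in the gas phase lies 2.5 kcal/mol under the calculated value.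

Where along the bond changes does this top sit? In the computed path, the transition state comes at 48% of the stretch of the path in which the bonds change. On its position: the blind forecast that the transition state would be late does not hold: judged by how far the bond changes have come, the transition state is central.

How do the two hydrogens compare at that point? On the side of H6, C6-H6 is further along than C8-H8 at the transition state, and among the new bonds, at the transition state, H8-C4 is less advanced than H6-N7. As for the sequence along the whole path, the blind forecast that C6-H6 would change before H8-C4 along the path stays open: the calculation does not settle it. Regarding the number of stages, the forecast that the path would run in one stage holds: along the path the bonds change in one stage.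

Last, check the same four bonds at the product end, where ethylene and the amine stand side by side: 98% into the stretch of the path in which the bonds change, the electronic energy at B3LYP-D3(BJ)/def2-SVP in the gas phase stands at 37.7 kcal/mol above the complex of the two partners; H8-C4 is 1.13 Å long (bond order 0.88), H6-N7 is 1.03 Å long (0.88), C8-H8 is 1.93 Å long (0.05), C6-H6 is 1.98 Å long (0.05).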